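`[CH3:1][OH:8].CC(C)[N:6]=[CH2:4]>>[CH2:1]=[O:8].CC(C)[NH:6][CH3:4]`

`[CH3:1][OH:8].COC(=O)C[N:6]=[CH2:4]>>[CH2:1]=[O:8].COC(=O)C[NH:6][CH3:4]`

The two reactions drawn here belong to one class: read from left to right, each is an uncatalysed transfer of two hydrogens from an alcohol to an imine.

What stays the same in the isopropyl member and the (methoxycarbonyl)methyl member is the alcohol, methanol, and the reacting end of the imine, a methylene carbon C4 double-bonded to N6. In methanol, C1 carries H1 and O8 carries H8. In both reactions H1-C1 and O8-H8 break, while H1-C4 and H8-N6 form: H1 passes from carbon to carbon, and H8 from oxygen to nitrogen. C1-O8 rises to a double bond, and C4-N6 drops to a single bond. The one group that is changed stands on N6, an atom that gains a bond: an isopropyl group in the isopropyl member, and in the (methoxycarbonyl)methyl member a methylene carbon carrying a methyl ester group. The products are formaldehyde, from C1 and O8, and a secondary amine in which N6 holds the former H8, the methyl group built on C4, and the varied group.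

The energies in both media rest on the geometries optimised in the gas phase; the kind of energy and the level stay the same throughout: electronic energy, at B3LYP-D3(BJ)/def2-SVP; for either member a barrier is the height above the separated molecules; two barriers that lie 1.0 kcal/mol or less apart count as too close to call.

In the gas phase the calculation gives 18.3 kcal/mol for the isopropyl member and 15.2 kcal/mol for the (methoxycarbonyl)methyl member: the two lie 3.1 kcal/mol apart, and the (methoxycarbonyl)methyl member has the lower barrier.

The isopropyl member's barrier stands at 19.5 kcal/mol and the (methoxycarbonyl)methyl member's at 18.1 kcal/mol in a conductor-like polarizable continuum model of acetonitrile; the gap is 1.4 kcal/mol, and the lower barrier is the (methoxycarbonyl)methyl member's.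

Set against the gas phase, the conductor-like model of acetonitrile moves the isopropyl member's barrier by +1.2 kcal/mol and the (methoxycarbonyl)methyl member's by +2.9 kcal/mol; the gap between the two, counted as the (methoxycarbonyl)methyl member's barrier less the isopropyl member's, changes from -3.1 kcal/mol to -1.4 kcal/mol, by 1.7 kcal/mol.

With 192 pairs of 189 reactions of this class counted, a barrier's move has a median size of 1.3 kcal/mol, a gap's move one of 0.3 kcal/mol, and eight of ten gaps move by no more than 0.7 kcal/mol; of the 103 pairs with a called gap in the gas phase the order is the same in the conductor-like model of acetonitrile for 79, the other way round for none and too close to call for 24; this pair is one of those counted.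

Where a further pair of the class comes in, the gap in the gas phase carries over to the conductor-like model of acetonitrile as it is, within 0.7 kcal/mol in eight cases of ten; the barriers themselves move at least twice as far: 1.3 kcal/mol in the median against 0.3 kcal/mol; these numbers are on the change of medium alone, not on how true the continuum model is.

The gap of this pair moves by 1.7 kcal/mol, which lies beyond the 0.7 kcal/mol that covers eight cases of ten; and the order stands: the lower barrier is the (methoxycarbonyl)methyl member's in the gas phase and in the conductor-like model of acetonitrile.

How often such an estimate holds was counted on some computed cases of the class; for further cases it may hold less often.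

Outside that comparison, on the same geometries, the more reliable ωB97M-V/def2-TZVP gives gas-phase barriers of 30.1 kcal/mol for the isopropyl member and 27.5 kcal/mol for the (methoxycarbonyl)methyl member.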